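`C[N-:3][N+:5]#[C:6]C(F)(F)F.CS(=O)(=O)/[CH:8]=[CH:9]/C`

Which bonds have to be made here, and which one gives up its double bond? Keep C6-C9, N3-C8 and C9-C8 in view as you read the reaction as drawn: `C[N-:3][N+:5]#[C:6]C(F)(F)F.CS(=O)(=O)/[CH:8]=[CH:9]/C>>CS(=O)(=O)[C@@H:8]1[N:3](C)[N:5]=[C:6](C(F)(F)F)[C@H:9]1C`. As drawn, from left to right, this step is a 1,3-dipolar cycloaddition of a nitrile imine to an alkene.

On the left you have two molecules. One is the nitrile imine, an open chain of N3, N5 and C6. N3 carries a methyl group and the formal negative charge. N5 carries the formal positive charge and a triple bond to C6, and C6 carries a trifluoromethyl group. The other is the alkene, drawn trans. What sits on its double bond? C8 carries a hydrogen and a methylsulfonyl group, attached through sulfur, and C9 carries a hydrogen and a methyl group.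

Now look to the right. You have one molecule there, with one ring of five atoms and no formal charges.

Which bonds are new? C6-C9 forms, joining the trifluoromethyl-bearing carbon to the methyl-bearing alkene carbon. N3-C8 forms, joining the methylated nitrogen to the sulfonyl-bearing carbon. And what is gone? C9-C8 drops to a single bond, and no pair of bonded atoms comes apart. The carbon-nitrogen triple bond of the nitrile imine appears in the ring as a carbon-nitrogen double bond. C8 and C9 are both stereocentres in the product, each with its configuration drawn.

All energies are electronic energies in the gas phase; both levels are run on one set of geometries, from B3LYP-D3(BJ)/def2-SVP; each reaction energy is taken between the separate, relaxed molecules of the two sides. This step's reaction energy is -70.2 kcal/mol at M06-2X/def2-TZVP and -73.4 kcal/mol at ωB97M-V/def2-TZVP; the shift is -3.2 kcal/mol. In this class, with 323 steps counted, the median shift is -3.4 kcal/mol, with eight of ten between -4.1 kcal/mol and -2.9 kcal/mol; among those counted, this step lies inside that span. For a further step in this class, the reaction energy at ωB97M-V/def2-TZVP is estimated as the one at M06-2X/def2-TZVP less 3.4 kcal/mol, allowing 0.7 kcal/mol, as far as that span reaches from the median; what the margin covers is the shift's spread among the counted steps, not the error of either level. On this step: -70.2 kcal/mol less 3.4 kcal/mol gives -73.6 kcal/mol, against -73.4 kcal/mol at ωB97M-V/def2-TZVP, a gap of 0.2 kcal/mol, inside the margin.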